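At the reactant end of the path, before any bond has started to change, two molecules stand as drawn: a six-membered lactone ring with a fluorine substituent, `O=c1ccc(F)co1`, and a terminal alkyne carrying a thiophene ring, `C#Cc1cccs1`. The labelled reaction is `O=c1o[cH:2][c:4](F)[cH:6][cH:3]1.c1csc([C:9]#[CH:7])c1>>O=C1O[C@@H:2]2[C:4](F)=[CH:6][C@H:3]1[C:9](c1cccs1)=[CH:7]2`. As drawn, from left to right, this step is a Diels-Alder reaction of a 2-pyrone with an alkyne.

The pyrone ring runs from the carbonyl carbon through the ring oxygen to C2, then on through C4, C6 and C3, and back to the carbonyl carbon. In the Kekulé form of the drawing, C2 and C4 share a double bond, C3 and C6 share another, and a single bond joins C4 to C6. C2 carries a hydrogen and stands next to the ring oxygen. C3 also carries a hydrogen and stands next to the carbonyl carbon, so the ester group lies between these two atoms. The fluorine stands on C4, the neighbour of C2, and C6 carries a hydrogen. In the alkyne, C7 is the terminal carbon and carries a hydrogen. C9 is the internal carbon and carries the thiophene ring, attached through the ring carbon next to sulfur.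

Two bonds form in this step. C3-C9 joins the pyrone carbon beside the carbonyl group to the alkyne carbon that bears the thiophene ring. C2-C7 joins the pyrone carbon beside the ring oxygen to the alkyne carbon that bears the hydrogen. Within the pyrone ring, C3-C6 drops to a single bond, C4-C2 drops to a single bond, and C6-C4 rises to a double bond. C9-C7 drops from a triple bond to a double bond.

In the product, C2 is bonded to the ring oxygen, a hydrogen, C4 and C7, and C3 is bonded to the carbonyl carbon, a hydrogen, C6 and C9. A new all-carbon ring passes through C2, C4, C6, C3, C9 and C7. This carbocycle has six members, and the ester group spans it as a bridge of two atoms. The fluorine remains on C4, now a member of the double bond to C6, and the thiophene ring remains on C9, now a member of the double bond to C7.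

How far a bond has come means the share that it has made of its change in Wiberg bond order between the path's two ends; energies are electronic, at B3LYP-D3(BJ)/def2-SVP, in the gas phase, counted from the complex of the two partners. The step has a barrier of 23.9 kcal/mol and a reaction energy of -31.2 kcal/mol. The saddle point in numbers: C3-C9 3.16 Å (bond order 0.11) and C2-C7 1.87 Å (bond order 0.53). The 157 steps of its class, computed alike, have a median of 33% for how far the two forming bonds have come at the saddle point, and eight of ten lie between 31% and 35%; here it is 32% on the mean: this step lies at the lower edge of that span, within a point of its end. Cut in two at their median reaction energy, -31.9 kcal/mol, these steps part so: the more downhill half has its saddle points at a median of 32%, the other half at 34%: in this class the bonds have come less far at the saddle points of the more downhill steps; this step is of the less downhill half. From class to class: of the 154 classes computed alike, the third whose median reaction energies are the most downhill (-108.0 kcal/mol to -35.0 kcal/mol) has its classes' saddle points at a median of 26%, the middle third 39%, the third at the uphill end (-10.0 kcal/mol to +38.3 kcal/mol) 51%; this step's class, at -31.9 kcal/mol, is of the middle third; for related steps textbooks know this direction, the more downhill the earlier the saddle point, as the Hammond postulate. Eight of ten or more of the steps of this step's class keep within 2 points of its median; allow for as much on a next step of the class; less far the more downhill that next step is. On the same geometries the more reliable ωB97M-V/def2-TZVP gives this step a barrier of 32.1 kcal/mol and a reaction energy of -35.6 kcal/mol. At ωB97M-V/def2-TZVP the median reaction energy for this step's class would be about -36 kcal/mol in place of -31.9 kcal/mol.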